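Start at the reactant end, with two molecules and every bond as drawn on the left: the ketene `O=C=C(F)F` and the alkyne `C[Si](C)(C)C#CC(F)(F)F`. I want the atoms numbered before anything else, and the full scheme does that: `O=[C:4]=[C:2](F)F.C[Si](C)(C)[C:6]#[C:9]C(F)(F)F>>C[Si](C)(C)[C:6]1=[C:9](C(F)(F)F)[C:4](=O)[C:2]1(F)F`. As drawn, from left to right, this step is a [2+2] cycloaddition of a ketene with an alkyne to a cyclobutenone.

In the ketene, C4 carries the oxygen and C2 carries the two fluorines, with a double bond between them. In the alkyne, C6 carries the trimethylsilyl group, C9 carries the trifluoromethyl group, and a triple bond joins C6 and C9. Reading across the arrow, C2 ends up bonded to C6 and C4 ends up bonded to C9. Each new bond joins one ketene carbon to one alkyne carbon: C2-C6 forms and C4-C9 forms. C2-C4 drops to a single bond and C9-C6 drops to a double bond. The product carries a four-membered carbon ring. Read round from the carbonyl carbon, its atoms are C4, C2, C6 and C9. C6 keeps the silyl group, C9 keeps the trifluoromethyl group, and the ring double bond lies between them.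

The drawing leaves the path itself open, and that is what I want from the calculation. For the energies, unless something else is named, barriers are counted from the complex of the two partners and given in electronic energy, in the gas phase, at B3LYP-D3(BJ)/def2-SVP. For the bonds, charges are IAO charges and bond orders are Wiberg bond orders in the IAO basis.

Where does the transition state lie? The transition state comes at 13% of the stretch of the path in which the bonds change. Look at C2-C6 and C4-C9 there. The point at 13% of the stretch of the path in which the bonds change has an electronic energy at B3LYP-D3(BJ)/def2-SVP in the gas phase of 8.1 kcal/mol above the complex of the two partners, with 2.81 Å for C2-C6 (bond order 0.09), 2.01 Å for C4-C9 (0.31).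

Which of the two new bonds has come further at this point? At the transition state, C4-C9 is further along than C2-C6.

How far along is the transition state by the bond orders? Early or late is judged here by the bond orders: on average the two forming bonds have come 20% of their way at the transition state (early under 40%, late over 60%), which makes it early; the place on the way, in per cent of the stretch, is a second measure.

How high is the barrier? The climb comes out as an 8.1 kcal/mol barrier in electronic energy above the complex of the two partners at B3LYP-D3(BJ)/def2-SVP in the gas phase. The same geometry with a second method gives a 10.8 kcal/mol barrier in electronic energy above the complex of the two partners at ωB97M-V/def2-TZVP//B3LYP-D3(BJ)/def2-SVP in the gas phase.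

Do C2-C6 and C4-C9 change together or one after the other? Along the path C4-C9 changes before C2-C6.

At what points of the stretch do the two bonds reach the middle of their change? C4-C9 reaches half of its change at 18% of the stretch of the path in which the bonds change, and C2-C6 reaches half of its change at 69% of that stretch. The path runs in two stages through a single transition state, with no minimum between them.

Look again at C2-C6 and C4-C9, this time near the close of the stretch. The point at 99% of the stretch of the path in which the bonds change has an electronic energy at B3LYP-D3(BJ)/def2-SVP in the gas phase of 32.2 kcal/mol below the complex of the two partners, with 1.63 Å for C2-C6 (bond order 0.89), 1.50 Å for C4-C9 (0.97). At 99% of that stretch the path is not yet at its end: the energy there lies 32.4 kcal/mol above the minimum at the product end of the path. The whole step has a reaction energy that comes to -64.6 kcal/mol in electronic energy between the minima at the two ends of the path at B3LYP-D3(BJ)/def2-SVP in the gas phase.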